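On seeing `C[C:2](c1ccccc1)=[N+:3]=[N-:4].c1coc([C:5]#[CH:8])n1>>C[C@:2]1(c2ccccc2)[N:3]=[N:4][CH:8]=[C:5]1c1ncco1`, the forecaster pictured the diazo group reaching across the triple bond to close a five-membered ring. As drawn, from left to right, this step is a 1,3-dipolar cycloaddition of a diazo compound to an alkyne. Partner A is `C[C:2](=[N+:3]=[N-:4])c1ccccc1`, which bears C2, N3 and N4, and partner B is `[CH:8]#[C:5]c1ncco1`, which bears C5 and C8.

Before going on, read the drawing with me. What does each carbon carry? C2 bears a methyl group and a phenyl group, and it is doubly bonded to N3, which is bonded in turn to N4. In partner B, C5 bears the oxazole ring and C8 is the terminal carbon with its one hydrogen. Two bonds form, C2-C5 and N4-C8. Walk round the ring of the product and you pass C2, N3, N4, C8 and C5 before you arrive at C2 again. C2-N3 drops to a single bond, and the triple bond between C5 and C8 ends up as a double bond in the ring. C2 now carries four groups: methyl, phenyl, N3 and C5.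

What about the lengths of the two new bonds at the transition state? The forecaster reasoned that C2-C5 would bring two substituted carbons together and should stay only weakly engaged. The forecaster expected the oxazole ring to polarise the triple bond and make C8 the more electron-poor carbon. N4 should meet little resistance at the bare C8. From this the forecaster inferred that N4-C8 would be the shorter of the two distances. The phenyl group on C2 should also favour that ordering.

And how high should the climb be? The forecaster judged the diazo group a reactive dipole and expected the oxazole ring to activate the alkyne. Against that, the forecaster reasoned that placing C2 against C5 would cost some energy. Methyl and phenyl should also take some reactivity away from the dipole. From these opposing pulls the forecaster inferred a figure for the climb from the complex of the two partners.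

One question is left: what should the transition state look like? The forecaster argued that both forming bonds would still be long while the two partners would already have bent. It concluded that the transition state should lie midway along the path.

Now to the calculation. It locates the transition state with a single imaginary frequency of 409i cm-1, and the path runs in one stage. What moves in that mode? C2-C5 makes up 51% of the stretching of the two forming bonds in the imaginary mode, and N4-C8 makes up 49% of the stretching of the two forming bonds in the imaginary mode.

Begin with the bond between the two substituted carbons. The new ring closes with C2-C5 measuring 1.52 Å at the product end of the path. Then look at the transition state, where you find C2-C5 measuring 2.34 Å at the transition state. The forecast of 2.45 Å for C2-C5 proved 0.11 Å too long, which counts as a hit.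

Now take the other new bond, the one that reaches the carbon with the hydrogen. The ring has N4-C8 measuring 1.42 Å at the product end of the path. The transition state has N4-C8 measuring 2.20 Å at the transition state. The forecast of 2.20 Å for N4-C8 proved exactly right, which counts as a hit.

What does all this cost in energy? Throughout, energies are given in electronic energy at ωB97M-V/def2-TZVP//B3LYP-D3(BJ)/def2-SVP in the gas phase and a barrier is counted from the complex of the two partners, unless something else is named. Across the whole step you get a reaction energy that comes to -50.4 kcal/mol in electronic energy between the minima at the two ends of the path at ωB97M-V/def2-TZVP//B3LYP-D3(BJ)/def2-SVP in the gas phase. For the climb itself the calculation arrives at a barrier that comes to 17.9 kcal/mol in electronic energy above the complex of the two partners at ωB97M-V/def2-TZVP//B3LYP-D3(BJ)/def2-SVP in the gas phase. The blind forecast of 16.0 kcal/mol for the barrier in electronic energy above the complex of the two partners at ωB97M-V/def2-TZVP//B3LYP-D3(BJ)/def2-SVP in the gas phase proved 1.9 kcal/mol too low, which counts as a hit.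

Which pair of frontier orbitals should you look at? The gap from the HOMO of partner B to the LUMO of partner A at B3LYP-D3(BJ)/def2-SVP, 5.3 eV, is larger than the gap from the HOMO of partner A to the LUMO of partner B at B3LYP-D3(BJ)/def2-SVP, 4.1 eV.

Next, how far have the bonds come? For this part of the story, the bond orders are of Wiberg's kind, in the IAO basis and the charges are IAO charges, at B3LYP-D3(BJ)/def2-SVP. Look at the two new bonds. The bond order of C2-C5 at the transition state, 0.25, and that of N4-C8, 0.30, are about the same. The bonds already present in the partners show a C2-N3 bond order of 1.27 at the transition state, a C5-C8 bond order of 2.47 and an N3-N4 bond order of 2.26. And the charge, where has it gone? Partner A has given up 0.15 e of charge at the transition state, and partner B has taken up 0.15 e of charge at the transition state.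

Put the same question as a percentage of the whole path. C2-C5 has made 25% of its change in bond order at the transition state, and N4-C8 has made 26% of its change in bond order. N4-C8 and C2-C5 are about equally far along at the transition state. On average the two forming bonds stand at 25% of their change in bond order at the transition state. The blind forecast that the transition state would be central does not hold: this is an early transition state.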